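Read the drawing: `COc1ccccc1[C:7]1=[CH:4][CH:8]=[CH:9][C@H:5]1[SiH3:6]>>COc1ccccc1[C:7]1=[CH:5][C@H:9]([SiH3:6])[CH:8]=[CH:4]1`. The ring holds five carbons. C5 is the one saturated ring carbon, and it carries the silyl group and a hydrogen. One neighbour of C5 is C7, which bears the methoxyphenyl group. The other neighbour is C9, a plain ring carbon with one hydrogen. As drawn, from left to right, this step is a [1,5]-sigmatropic shift of a silyl group around a cyclopentadiene ring. Si6-C9 forms and Si6-C5 breaks. In the drawn product, C5-C7 rises to a double bond and C8-C4 rises to a double bond, while C4-C7 and C9-C8 each drop to a single bond. The aryl group stays on C7 and stands at neither end of the move.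

The forecaster reasoned that a large and electropositive silicon should move easily. The forecaster pictured silicon bridging C5 and C9 in a compact transition state. It expected a barrier typical of silyl shifts around such rings. The forecaster reasoned that the aryl group would act mainly on how the two isomers compare. It expected the product to be the more stable isomer, because silicon on C9 should stand further from the aryl ring.

For the numbers that follow, the level is ωB97M-V/def2-TZVP//B3LYP-D3(BJ)/def2-SVP in the gas phase and the energies are given in electronic energy, unless something else is named; a barrier is counted from the reactant at its lowest located minimum. The calculation gives a 12.6 kcal/mol barrier in electronic energy above the reactant at its lowest located minimum at ωB97M-V/def2-TZVP//B3LYP-D3(BJ)/def2-SVP in the gas phase. The blind forecast of 13.5 kcal/mol for the barrier in electronic energy above the reactant at its lowest located minimum at ωB97M-V/def2-TZVP//B3LYP-D3(BJ)/def2-SVP in the gas phase lies 0.9 kcal/mol over the calculated value and counts as a hit.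

Now the other kinds of energy, one at a time. Next comes a 12.2 kcal/mol barrier in electronic energy with zero-point energy above the reactant at its lowest located minimum at ωB97M-V/def2-TZVP//B3LYP-D3(BJ)/def2-SVP in the gas phase. After that stands an 11.8 kcal/mol barrier in enthalpy above the reactant at its lowest located minimum at ωB97M-V/def2-TZVP//B3LYP-D3(BJ)/def2-SVP in the gas phase. The step to free energy brings a 12.8 kcal/mol barrier in free energy (harmonic, 1 atm) above the reactant at its lowest located minimum at ωB97M-V/def2-TZVP//B3LYP-D3(BJ)/def2-SVP in the gas phase. A change in how the low modes are handled leaves a 12.7 kcal/mol barrier in free energy (low modes after Grimme, 1 atm) above the reactant at its lowest located minimum at ωB97M-V/def2-TZVP//B3LYP-D3(BJ)/def2-SVP in the gas phase.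

A standard state is the fixed concentration at which every species is taken to stand when a free energy is quoted for a dissolved reaction. Switching the standard state brings a 12.8 kcal/mol barrier in free energy (harmonic, 1 M) above the reactant at its lowest located minimum at ωB97M-V/def2-TZVP//B3LYP-D3(BJ)/def2-SVP in the gas phase. The same switch with the low-mode treatment brings a 12.7 kcal/mol barrier in free energy (low modes after Grimme, 1 M) above the reactant at its lowest located minimum at ωB97M-V/def2-TZVP//B3LYP-D3(BJ)/def2-SVP in the gas phase.

The count also depends on where it starts. The minimum at the reactant end of the path is a starting point of its own, and from there the climb comes to a 12.5 kcal/mol barrier in electronic energy above the minimum at the reactant end of the path at ωB97M-V/def2-TZVP//B3LYP-D3(BJ)/def2-SVP in the gas phase.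

Where does the step lead? The separate molecules show a reaction energy of 1.4 kcal/mol in electronic energy between the separate, relaxed molecules of the two sides at ωB97M-V/def2-TZVP//B3LYP-D3(BJ)/def2-SVP in the gas phase. The path ends show a reaction energy of 1.3 kcal/mol in electronic energy between the minima at the two ends of the path at ωB97M-V/def2-TZVP//B3LYP-D3(BJ)/def2-SVP in the gas phase. The geometry level shows a reaction energy of 2.4 kcal/mol in electronic energy between the minima at the two ends of the path at B3LYP-D3(BJ)/def2-SVP in the gas phase. The blind forecast of -2.0 kcal/mol for the reaction energy in electronic energy between the separate, relaxed molecules of the two sides at ωB97M-V/def2-TZVP//B3LYP-D3(BJ)/def2-SVP in the gas phase lies 3.4 kcal/mol under the calculated value.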